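`C[S@@+:1]([CH2:9][CH:8]=[CH2:6])[CH-:7]c1cccc(C#N)c1`

On our board, S1 carries a methyl group, the allyl chain of C9, C8 and C6, and the carbon C7. C7 in turn carries a benzene ring with a cyano group in the meta position. S1 bears a formal positive charge and C7 a formal negative one. Here is the step as we draw it: `C[S@@+:1]([CH2:9][CH:8]=[CH2:6])[CH-:7]c1cccc(C#N)c1>>C[S:1][C@@H:7](c1cccc(C#N)c1)[CH2:6][CH:8]=[CH2:9]`. We see that C6-C7 forms and C9-S1 breaks, while C8-C9 rises to a double bond and C6-C8 drops to a single bond. The step drawn here, read from left to right, is a [2,3]-sigmatropic rearrangement of an allylic sulfonium or ammonium ylide.

From the structures one would expect the aryl ring to delocalize the charge on C7 and lower the starting point. The forecaster reasoned that this should raise the barrier. It reasoned that the intramolecular attack on the unsubstituted C6 should add no penalty. The forecaster reasoned that neutralizing the separated charges and making a new carbon-carbon bond should make the reaction energy strongly negative. It reasoned that stabilization by the aryl ring should temper that energy.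

So how high is the climb? Unless something else is named, barriers are counted from the reactant at its lowest located minimum and given in electronic energy, in the gas phase, at ωB97M-V/def2-TZVP//B3LYP-D3(BJ)/def2-SVP. The calculation finds a 7.7 kcal/mol barrier in electronic energy above the reactant at its lowest located minimum at ωB97M-V/def2-TZVP//B3LYP-D3(BJ)/def2-SVP in the gas phase. The blind forecast of 15.0 kcal/mol for the barrier in electronic energy above the reactant at its lowest located minimum at ωB97M-V/def2-TZVP//B3LYP-D3(BJ)/def2-SVP in the gas phase came out 7.3 kcal/mol too high.

Counting from where the path itself begins, we have a 7.1 kcal/mol barrier in electronic energy above the minimum at the reactant end of the path at ωB97M-V/def2-TZVP//B3LYP-D3(BJ)/def2-SVP in the gas phase.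

Let us walk along the levels of theory, where one set of structures, the saddle point and the minima on both sides as optimised at B3LYP-D3(BJ)/def2-SVP, gives a barrier in electronic energy above the reactant at its lowest located minimum in the gas phase of 1.4 kcal/mol at B3LYP-D3(BJ)/def2-SVP, 3.1 kcal/mol at B3LYP-D3(BJ)/def2-TZVP, 5.5 kcal/mol at M06-2X/6-31G(d), 3.6 kcal/mol at PBE0-D3(BJ)/def2-SVP and 7.7 kcal/mol at ωB97M-V/def2-TZVP. With the functional kept, in electronic energy in the gas phase, the change from B3LYP-D3(BJ)/def2-SVP to B3LYP-D3(BJ)/def2-TZVP//B3LYP-D3(BJ)/def2-SVP raises the barrier, counted from the reactant at its lowest located minimum, by 1.7 kcal/mol. With the basis set kept, in electronic energy in the gas phase, the change from B3LYP-D3(BJ)/def2-SVP to PBE0-D3(BJ)/def2-SVP//B3LYP-D3(BJ)/def2-SVP raises the barrier, counted from the reactant at its lowest located minimum, by 2.2 kcal/mol. Swapping both functional and basis set, in electronic energy in the gas phase, the change from B3LYP-D3(BJ)/def2-SVP to M06-2X/6-31G(d)//B3LYP-D3(BJ)/def2-SVP raises the barrier, counted from the reactant at its lowest located minimum, by 4.1 kcal/mol.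

Solvent comes last on our board, and the barrier, counted from the reactant at its lowest located minimum, rises by 1.1 kcal/mol on the way from the gas phase into a conductor-like polarizable continuum model of acetonitrile, at B3LYP-D3(BJ)/def2-SVP, in electronic energy. Staying with that solvent, the barrier, counted from the reactant at its lowest located minimum, moves by 0.9 kcal/mol on the way from the gas phase into the SMD (solvation model based on density) continuum model of acetonitrile, at B3LYP-D3(BJ)/def2-SVP, in electronic energy: the two values count as about the same. Moving to the second solvent, the barrier, counted from the reactant at its lowest located minimum, moves by 0.6 kcal/mol on the way from the gas phase into a conductor-like polarizable continuum model of toluene, at B3LYP-D3(BJ)/def2-SVP, in electronic energy: the two values count as about the same. With its other model, the barrier, counted from the reactant at its lowest located minimum, moves by 0.5 kcal/mol on the way from the gas phase into the SMD (solvation model based on density) continuum model of toluene, at B3LYP-D3(BJ)/def2-SVP, in electronic energy: the two values count as about the same.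

The step ends in the sulfide `C=CC[C@@H](SC)c1cccc(C#N)c1`. We find a -45.9 kcal/mol reaction energy in electronic energy between the minima at the two ends of the path at B3LYP-D3(BJ)/def2-SVP in the gas phase. We also have a -45.7 kcal/mol reaction energy in electronic energy between the minima at the two ends of the path at ωB97M-V/def2-TZVP//B3LYP-D3(BJ)/def2-SVP in the gas phase. We count a -47.4 kcal/mol reaction energy in electronic energy between the reactant and the product, each at its lowest located minimum at ωB97M-V/def2-TZVP//B3LYP-D3(BJ)/def2-SVP in the gas phase. The blind forecast of -45.0 kcal/mol for the reaction energy in electronic energy between the reactant and the product, each at its lowest located minimum at ωB97M-V/def2-TZVP//B3LYP-D3(BJ)/def2-SVP in the gas phase came out 2.4 kcal/mol too high.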